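`O=c1o[c:2](C(F)(F)F)[cH:3][cH:6][cH:1]1.FC(F)(F)[C:7]#[CH:5]>>O=C1O[C@@:2]2(C(F)(F)F)[CH:3]=[CH:6][C@@H:1]1[CH:5]=[C:7]2C(F)(F)F`

`O=c1o[c:2](C(F)(F)F)[cH:3][cH:6][cH:1]1.CO[C:7]#[CH:5]>>CO[C:7]1=[CH:5][C@@H:1]2C(=O)O[C@@:2]1(C(F)(F)F)[CH:3]=[CH:6]2`

The two reactions shown share their class: either one, taken from left to right as drawn, is a Diels-Alder reaction of a 2-pyrone with an alkyne.

Same in the trifluoromethyl member and the methoxy member: the left-hand side has the pyrone, a ring with one oxygen in it and a carbonyl carbon next to that oxygen. This pyrone carries a trifluoromethyl group on C2, the ring carbon bonded to the ring oxygen on its free side. Its partner on the left is a terminal alkyne: C5 bears the hydrogen, C7 bears the group. The right-hand side of each reaction is one bicyclic molecule. C1 and C2 are its bridgeheads, joined by three bridges of two atoms each: C3 and C6, C5 and C7, and the ring oxygen with the carbonyl carbon.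

Two bonds are new on the right, the same pair in both reactions: C1-C5 forms and C2-C7 forms. No bond is gone. In the old ring, C3-C6 rises to a double bond, while C1-C6 and C3-C2 each drop to a single bond. C5-C7 is a triple bond on the left and a double bond on the right.

The one changed group sits on C7: a trifluoromethyl group in the trifluoromethyl member, a methoxy group, bonded through its oxygen, in the methoxy member. On both sides it stands directly on an atom whose bonds change. On the right, that atom C7 is bonded to C2.

Which member has the lower, that is the more negative, reaction energy is said only for differences above 1.0 kcal/mol; one definition serves both members: right-hand side less left-hand side, taken between the separate, relaxed molecules of the two sides; only the medium changes; the reaction energies stay electronic and at B3LYP-D3(BJ)/def2-SVP; structures are not part of the comparison: reactants and products are the gas-phase ones in both media.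

The trifluoromethyl member has a reaction energy of -41.6 kcal/mol in the gas phase, the methoxy member one of -46.9 kcal/mol; the two differ by 5.3 kcal/mol, with the methoxy member the lower.

Taken in a conductor-like polarizable continuum model of toluene, the reaction energy is -40.8 kcal/mol in the trifluoromethyl member's case and -45.7 kcal/mol in the methoxy member's; the methoxy member's reaction energy is the lower of the two, by 4.9 kcal/mol.

The methoxy member's reaction energy less the trifluoromethyl member's equals the energy of an exchange on paper, in which the methoxy member's reaction runs forwards and the trifluoromethyl member's backwards.

As the medium changes, the trifluoromethyl member's reaction energy shifts by +0.8 kcal/mol, the methoxy member's by +1.2 kcal/mol; the difference reads -5.3 kcal/mol in the gas phase and -4.9 kcal/mol in the conductor-like model of toluene and so changes by 0.4 kcal/mol.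

Within the class (533 counted pairs from 315 reactions), 0.3 kcal/mol is the median size of a difference's change, 1.1 kcal/mol that of a reaction energy's shift; in eight pairs out of ten the change is 0.5 kcal/mol or less; ranking is possible in the gas phase for 414 pairs: in the conductor-like model of toluene the ranking comes out the same in 395, opposite in none, too close to call in 19; this pair was itself counted.

If the pair is a new one of this class, the difference in the conductor-like model of toluene can be put equal to the one in the gas phase, a rule that is off by 0.5 kcal/mol or less eight times out of ten; in 395 of the 414 ranked pairs the lower member stays the same; the 0.3 kcal/mol of a difference compares with 1.1 kcal/mol for a reaction energy on its own: at least double; whether the continuum model is right in itself, these counts do not say.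

In this pair the difference changes by 0.4 kcal/mol, within the rule's 0.5 kcal/mol; and the methoxy member keeps the lower reaction energy from the gas phase to the conductor-like model of toluene.

How often such an estimate holds was counted on some computed cases of the class; for further cases it may hold less often.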